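`c1cc(C2CC2)c[n:3]c1.C[C:8](=[O:9])[O:2][OH:6]`

The ring nitrogen N3 of `c1cncc(C2CC2)c1` is flanked by two ring carbons that bear hydrogen, and the cyclopropyl group sits on the ring atom beyond one of these carbons. In `C[C:8](=[O:9])[O:2][OH:6]` the terminal oxygen O6 carries H6 and is joined to O2; O2 sits on C8, which also bears the doubly bonded O9 and a methyl group. Written with labels, the step is `c1cc(C2CC2)c[n:3]c1.C[C:8](=[O:9])[O:2][OH:6]>>c1cc(C2CC2)c[n+:3]([O-:6])c1.C[C:8]([OH:9])=[O:2]`. As drawn, from left to right, this step is an oxidation of a pyridine at nitrogen to its N-oxide by a peracid. As drawn, N3-O6 and H6-O9 form, and O6-H6 and O6-O2 break. O2-C8 gains double-bond character and C8-O9 drops to a single bond. In `[O-:6][n+:3]1cccc(C2CC2)c1` O6 stands on N3 with a formal charge on each atom, and in `C[C:8](=[O:2])[OH:9]` the former H6 sits on O9.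

From these structures one would expect the lone pair on N3 to attack O6, with O6-O2 as the weak bond that gives way. The forecaster reasoned that the stretching of O6-O2 would make O9 basic enough to accept H6. H6 was expected to stay on O6 until the oxygen-oxygen bond was largely broken, so O6-O2 should change earlier than H6-O9. The forecaster concluded that the path would run in two stages through one transition state. The forecaster judged that this transition state would be central, with the oxygen-oxygen bond stretched and N3-O6 partly formed. The forecaster reasoned that the cyclopropyl group and the methyl group would each shift the barrier slightly, so an ordinary barrier for a pyridine with a peracid should result.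

For the path itself, unless the sentence names something else, read every energy as electronic energy at B3LYP-D3(BJ)/def2-SVP in the gas phase and every barrier as measured from the complex of the two partners. By bond order is meant the Wiberg bond order in the IAO basis, by charge the IAO charge. Where does the transition state lie? The transition state lies at 41% of the stretch of the path in which the bonds change. Look to N3, O6 and O2 there, where the point at 41% of the stretch of the path in which the bonds change has an electronic energy at B3LYP-D3(BJ)/def2-SVP in the gas phase of 26.7 kcal/mol above the complex of the two partners, with 1.83 Å for N3-O6 (bond order 0.48), 1.61 Å for H6-O9 (0.16), 1.01 Å for O6-H6 (0.70), 1.88 Å for O6-O2 (0.46). The blind forecast that the transition state would be central does not hold: early or late is judged here by the bond orders: on average the four forming and breaking bonds have come 28% of their way at the transition state (early under 40%, late over 60%), which makes it early; the place on the way, in per cent of the stretch, is a second measure. The climb to this saddle point comes out as a 31.6 kcal/mol barrier at ωB97M-V/def2-TZVP//B3LYP-D3(BJ)/def2-SVP in the gas phase, in electronic energy, above the complex of the two partners, beside a 26.7 kcal/mol barrier at B3LYP-D3(BJ)/def2-SVP in the gas phase, in electronic energy, above the complex of the two partners. The blind forecast of 17.0 kcal/mol for the barrier in electronic energy above the complex of the two partners at B3LYP-D3(BJ)/def2-SVP in the gas phase was 9.7 kcal/mol too low.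

Do the bonds change together or one after the other? The blind forecast that O6-O2 would change before H6-O9 along the path holds: along the path H6-O9 lags behind O6-O2. Among the heavy atoms, O6-O2 has made half of its change by 39% of the stretch of the path in which the bonds change, and N3-O6 has made half of its change by 54% of that stretch. For the two bonds to H6, H6-O9 has made half of its change by 83% of that stretch, and O6-H6 has made half of its change by 89% of that stretch. Turning to the profile as a whole, the blind forecast that the path would run in two stages does not hold: the path has a single stage.

The bonds to read next are H6-O9 and O6-H6: the point at 99% of the stretch of the path in which the bonds change has an electronic energy at B3LYP-D3(BJ)/def2-SVP in the gas phase of 6.6 kcal/mol below the complex of the two partners, with 1.36 Å for N3-O6 (bond order 1.15), 1.07 Å for H6-O9 (0.63), 1.49 Å for O6-H6 (0.23), 2.33 Å for O6-O2 (0.02). At 99% of that stretch the path is not yet at its end: the energy there lies 24.8 kcal/mol above the minimum at the product end of the path. The calculation gives a -31.4 kcal/mol reaction energy at B3LYP-D3(BJ)/def2-SVP in the gas phase, in electronic energy, between the minima at the two ends of the path.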